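`CC(C)/[CH:6]=[N+:7](\C)[CH2-:3].C[C:4]#[C:9]Br`

Two bonds have to be made on this board, C6-C9 and C3-C4, and the drawing marks none to be broken: `CC(C)/[CH:6]=[N+:7](\C)[CH2-:3].C[C:4]#[C:9]Br>>CC(C)[C@H:6]1[N:7](C)[CH2:3][C:4](C)=[C:9]1Br`. The step drawn here, read from left to right, is a 1,3-dipolar cycloaddition of an azomethine ylide to an alkyne.

Let us read the left side slowly. In `[CH2-:3]/[N+:7](C)=[CH:6]/C(C)C` the carbon C3 is a methylene end with a formal negative charge, and it is joined to N7, which bears a formal positive charge and a methyl group. N7 is also double-bonded to C6, and C6 carries the isopropyl group and one hydrogen. The partner `C[C:4]#[C:9]Br` is a short chain: a methyl group on C4, a triple bond between C4 and C9, and a bromine atom on C9.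

Now the right side. In `C[C:4]1=[C:9](Br)[C@@H:6](C(C)C)[N:7](C)[CH2:3]1` C3 is bonded to C4 and C6 is bonded to C9. The ring in that drawing has five atoms. C6-N7 drops to a single bond. The link between C9 and C4 is drawn as a double bond there, with the bromine atom on C9 and the methyl group on C4. N7 has three single bonds, to C3, to C6 and to its methyl group, and the drawing shows no formal charge on it or on C3. Both new bonds lie in that ring.

We agree on our conventions before any number goes up on the board. The setting, unless another is named: electronic energy, B3LYP-D3(BJ)/def2-SVP, the gas phase, with a barrier measured from the complex of the two partners. By bond order is meant the Wiberg bond order in the IAO basis, by charge the IAO charge.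

Now we walk the path from the reactant end. Take C6 and C9, and with them C3 and C4: in the calculation, the point at 1% of the stretch of the path in which the bonds change has an electronic energy at B3LYP-D3(BJ)/def2-SVP in the gas phase of 2.3 kcal/mol above the complex of the two partners, with 2.97 Å for C6-C9 (bond order 0.05), 2.89 Å for C3-C4 (0.06).

Where does the transition state lie? The transition state is reached at 19% of the stretch of the path in which the bonds change.

How high does it stand? We find a barrier of 3.1 kcal/mol above the complex of the two partners, in electronic energy at B3LYP-D3(BJ)/def2-SVP in the gas phase, and beside it a barrier of 4.4 kcal/mol above the complex of the two partners, in electronic energy at ωB97M-V/def2-TZVP//B3LYP-D3(BJ)/def2-SVP in the gas phase.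

How far have the two forming bonds come there? The two forming bonds have made 13% of their change in bond order at the transition state, on average: by that measure (under 40% early, over 60% late) it is early; where it lies on the way, in per cent of the stretch, is another measure. Along the path the bonds change in one stage.

We keep our eyes on C6-C9 and C3-C4: the point at 98% of the stretch of the path in which the bonds change has an electronic energy at B3LYP-D3(BJ)/def2-SVP in the gas phase of 62.1 kcal/mol below the complex of the two partners, with 1.71 Å for C6-C9 (bond order 0.90), 1.57 Å for C3-C4 (0.95). The point at 98% of that stretch is not the path's end: its energy stands 19.5 kcal/mol above the minimum at the product end of the path. The calculation gives a reaction energy that comes to -81.6 kcal/mol between the minima at the two ends of the path, in electronic energy at B3LYP-D3(BJ)/def2-SVP in the gas phase.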